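Here is the step, and you start with the groups on and beside the reacting atoms: `O=c1o[cH:9][c:1](C(F)(F)F)[cH:5][cH:6]1.CC(=O)[C:3]#[CH:4]>>CC(=O)[C:3]1=[CH:4][C@H:9]2OC(=O)[C@@H:6]1[CH:5]=[C:1]2C(F)(F)F`. The step drawn here, read from left to right, is a Diels-Alder reaction of a 2-pyrone with an alkyne. What do you see on the pyrone, `O=c1[cH:6][cH:5][c:1](C(F)(F)F)[cH:9]o1`? It is a six-membered ring with one oxygen atom and one carbonyl carbon in it. C6 and C9 each carry a hydrogen; C6 stands next to the carbonyl carbon, C9 next to the ring oxygen, and the trifluoromethyl group sits on C1, right beside C9. And the alkyne, `[CH:4]#[C:3]C(C)=O`? It is a ketone whose acetyl group stands on the triple bond: C3 carries the acetyl group, and C4, the terminal carbon, carries a hydrogen.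

Which bonds are new on the product side? Two bonds form, C6-C3 and C9-C4. And which are gone? No pair of bonded atoms comes apart; the bonds between them change order. C3-C4, a triple bond in the alkyne, is a double bond in the product. In the pyrone ring, C1-C9 drops to a single bond, C6-C5 drops to a single bond, and C5-C1 rises to a double bond. What have you got on the right? The product, `CC(=O)[C:3]1=[CH:4][C@H:9]2OC(=O)[C@@H:6]1[CH:5]=[C:1]2C(F)(F)F`, is a bicyclic lactone with C9 and C6 as its bridgeheads. What is new at those two carbons? Each was a double-bonded ring carbon in the pyrone; in the product each has four single bonds and is a stereocentre.

A single level serves throughout, B3LYP-D3(BJ)/def2-SVP in the gas phase, for geometries and harmonic frequencies too; throughout this class two molecules become one; for both reaction energies the reactant side's energy is taken off the product side's: a difference between the separate, relaxed molecules of the two sides; 298.15 K, every species an ideal gas at 1 atm. The electronic reaction energy of this step, -43.7 kcal/mol, becomes -25.0 kcal/mol in free energy: the correction amounts to +18.7 kcal/mol. By itself the entropy term is +15.3 kcal/mol: of two molecules' translation and rotation only one molecule's is left in the product; zero-point energy and thermal enthalpy make up the other +3.4 kcal/mol of the correction. Over 22,021 computed steps of every class in which two molecules become one (up to 28 non-hydrogen atoms), the middle one of the corrections is +18.1 kcal/mol; four in five stay between +16.1 kcal/mol and +19.7 kcal/mol; without a class to go by, the estimate is the electronic reaction energy plus 18.1 kcal/mol, give or take 2.0 kcal/mol. That count is mostly of cycloadditions, though, and a whole class of any kind can lie outside its margin, often at about 15 kcal/mol. Within the class, over 389 counted steps, the correction has its median at +18.1 kcal/mol; +16.6 kcal/mol to +18.9 kcal/mol holds four of five; this step lies inside that range. For a further step of the class: add 18.1 kcal/mol to its electronic reaction energy to obtain the one in free energy; margin 1.5 kcal/mol, as far as that range reaches from the median; the two margins come from how far the corrections scatter; the error of the level itself is in neither. For this step the count of molecules alone leads to -25.6 kcal/mol, the calculation to -25.0 kcal/mol: a gap of 0.6 kcal/mol, inside the count's margin of 2.0 kcal/mol. The class's rule on this step: -43.7 kcal/mol plus 18.1 kcal/mol gives -25.6 kcal/mol, 0.6 kcal/mol from the computed -25.0 kcal/mol, inside the class's margin of 1.5 kcal/mol; the two estimates are equally close.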